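`Br/[CH:5]=[CH:2]/[CH:7]=[CH2:1].O=C1OC[CH:4]=[CH:3]1`

Same in both reactions: the ring partner `O=C1[CH:3]=[CH:4]CO1`, a five-membered ring with the double bond between C3 and C4. C3 is the alkene carbon bonded to the carbonyl carbon, and C4 is the one bonded to the ring methylene. Same in both as well: a four-carbon diene chain running C1, C7, C2, C5, with C1 as its methylene end. Two bonds form, C1-C4 and C5-C3. C7-C2 rises to a double bond, while C1-C7, C2-C5 and C4-C3 each drop to a single bond. At the transition state the reacting atoms form a ring of six atoms, exo in both.

What differs is one group on C5: bromo in `[CH2:1]=[CH:7]/[CH:2]=[CH:5]/Br`, methyl in `[CH2:1]=[CH:7]/[CH:2]=[CH:5]/C`. C5 is itself a reacting atom, the one that gains the new bond C5-C3, and the group sits directly on it. Open questions for myself: what does the swap do to the barrier? What do the two new bonds look like at each transition state? Where does each reaction end?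

Ground rule for the energies: barriers are counted from the separated molecules; unless something else is named they are given in electronic energy, in the gas phase, at ωB97M-V/def2-TZVP//B3LYP-D3(BJ)/def2-SVP. With the rest of the system untouched, going from the methyl member to the bromo member raises the barrier in electronic energy above the separated molecules at ωB97M-V/def2-TZVP//B3LYP-D3(BJ)/def2-SVP in the gas phase by 2.7 kcal/mol, from 19.1 kcal/mol to 21.8 kcal/mol.

Now the transition states, one bond at a time. The group sits on C5. The bond to look at is then C5-C3, set against C1-C4 at the other end of the diene. In the optimised structures, C5-C3 at the transition state of the bromo member, 2.39 Å, is longer than C1-C4, 2.11 Å, and C5-C3 at the transition state of the methyl member, 2.41 Å, is longer than C1-C4, 2.11 Å.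

How far have the two bonds come in each member? For that, note that the bond orders are of Wiberg's kind, in the IAO basis, at B3LYP-D3(BJ)/def2-SVP. Read across the pair, the two members are about the same in the C1-C4 distance, the C5-C3 distance, the share of its change in bond order that C1-C4 has made and the share of its change in bond order that C5-C3 has made, all at the transition state. Along the path, the transition state is early in both members.

Then the end of the step. Each product holds the new six-membered ring fused to the five-membered ring, with the group still on C5. Comparing the two products, the reaction energy in electronic energy between the separate, relaxed molecules of the two sides at ωB97M-V/def2-TZVP//B3LYP-D3(BJ)/def2-SVP in the gas phase for the bromo member, -45.0 kcal/mol, is lower than that for the methyl member, -41.9 kcal/mol.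

A second pair of barriers goes beside the first: the barrier in electronic energy above the separated molecules at B3LYP-D3(BJ)/def2-SVP in the gas phase for the methyl member, 11.8 kcal/mol, is lower than that for the bromo member, 14.8 kcal/mol.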